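`O=[CH:11][NH:9][CH2:1][OH:2]` is the starting structure of the first reaction, and `[NH2:13][NH:7][NH2:10]` is that of the second. The first reaction starts from a formamide whose nitrogen carries a hydroxymethyl group. Its formyl carbon C11 bears an unlabelled, doubly bonded oxygen, one hydrogen and the nitrogen N9. N9 bears one hydrogen and the methylene carbon C1, and C1 carries two hydrogens and the hydroxyl oxygen O2. From C11 through N9 and C1 to O2 runs a chain of four singly bonded heavy atoms, whose ends, C11 and O2, have no bond to each other at the start. The second reaction starts from triazane, a chain of three singly bonded nitrogen atoms with hydrogen on every remaining valence. The middle nitrogen N7 bears one hydrogen, and the end nitrogens N13 and N10 bear two each. One hydrogen on N13 is named H13, and one on N10 is named H10; these two hydrogens have no bond to each other at the start.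

Written out whole, the first reaction is `O=[CH:11][NH:9][CH2:1][OH:2]>>[NH:9]=[CH2:1].O=[CH:11][OH:2]`. One bond forms and two break in it. C11-O2 forms and joins the hydroxyl oxygen to the formyl carbon. N9-C11 breaks and parts the amide nitrogen from the formyl group, while C1-O2 breaks and frees the oxygen from the methylene carbon. C1-N9 rises to a double bond. The reacting atoms C11, N9, C1 and O2 form a ring of four atoms at the transition state. O2 keeps its hydrogen, and every other hydrogen likewise stays on the atom that carried it in the reactant. The products are `[NH:9]=[CH2:1]`, methanimine, with a carbon-nitrogen double bond that the reactant lacks, and `O=[CH:11][OH:2]`, formic acid, in which C11 holds both the unlabelled carbonyl oxygen and the hydroxyl oxygen O2.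

The second reaction in full is `[NH2:13][NH:7][NH2:10]>>[H][H].[H]/[N:10]=[NH+:7]/[NH-:13]`. Here too one bond forms and two break. H13-H10 forms between the two named hydrogens. N13-H13 breaks at one end of the nitrogen chain and N10-H10 breaks at the other. N7-N10 rises to a double bond, whereas N13 is drawn singly bonded to N7 on both sides of the arrow. The reacting atoms H13, N13, N7, N10 and H10 form a ring of five atoms at the transition state. The products are `[H][H]`, dihydrogen, and `[H]/[N:10]=[NH+:7]/[NH-:13]`, a chain of three nitrogens with one hydrogen each, a formal positive charge on N7 and a formal negative charge on N13. New at the end are a hydrogen-hydrogen bond, a nitrogen-nitrogen double bond and a pair of opposite formal charges.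

The drawings have several features in common. Each reactant is one neutral open chain with single bonds along its reacting atoms, each joins the two ends of that chain by a new bond, each breaks two bonds of the chain, and each turns one single bond inside it into a double bond. The drawings also part in several respects. The first reaction has carbon, nitrogen and oxygen in its ring of reacting atoms and a carbonyl group beside it; the second has nitrogen and hydrogen throughout. The ring counts four members in the first reaction and five in the second. The first reaction cuts its chain at both outer bonds and leaves two ring atoms in each product; the second likewise takes off the two end atoms but leaves the three middle atoms in one fragment. Both products of the first reaction are drawn free of formal charges, while one product of the second carries two. Read off the drawings, one or more of the bonds that form or break in the second reaction end at a hydrogen atom, in the first reaction none does; both start from one molecule and end as more than one.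

All barriers here stand at ωB97M-V/def2-TZVP on geometries from B3LYP-D3(BJ)/def2-SVP in the gas phase; each barrier is counted from the minimum at the reactant end of the path. Zero-point and thermal terms come from a frequency calculation at B3LYP-D3(BJ)/def2-SVP, at 298.15 K. The first reaction's barrier in kcal/mol: electronic energy 65.3; with zero-point energy 63.0; enthalpy 62.7; free energy (harmonic, 1 atm) 63.7; free energy (low modes after Grimme, 1 M) 63.6. The barrier of the second reaction, kind by kind, in kcal/mol: 66.8 (electronic energy), 61.6 (with zero-point energy), 61.1 (enthalpy), 62.0 (free energy, harmonic, 1 atm), 62.0 (free energy, low modes after Grimme, 1 M). From 1 atm to 1 M neither free-energy barrier moves: in each reaction one species becomes one saddle point. What is left of the last step once the standard state is set aside, about -0.2 in the first reaction and about 0.0 kcal/mol in the second, is the low modes' treatment after Grimme.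

When the amide cleavage and the dihydrogen release are set side by side in the calculation, adding zero-point energy moves the second reaction's barrier by -5.2 and the first reaction's by -2.3 kcal/mol: the second reaction's step is the lower by 2.9 kcal/mol. Each drawn reactant counts five bonds to hydrogen, and the first reaction has five modes above 2,500 cm-1 in the reactant and five at the saddle point; the second has five and three; in both the first count equals the number of bonds to hydrogen atoms. N13-H13 and N10-H10 are the two bonds to hydrogen that break in the second reaction, and of the two zero-point steps the modes above 2,500 cm-1 give +0.3 in the first reaction and -10.2 kcal/mol in the second, 10.5 kcal/mol apart, the lower in the second reaction; all other modes together give -2.6 in the first and +5.0 kcal/mol in the second. In the calculations on the triazane and the hydroxymethyl amide, the zero-point step is the lower where a hydrogen is among the atoms whose bonds form or break, as in 78 of 100 pairs of this kind. The modes above 2,500 cm-1 are the stretches of the bonds to hydrogen; in the second reaction the two bonds to hydrogen that break have no such stretch at the saddle point, and these stretches' zero-point energy comes off the barrier. For the hydroxymethyl amide and its ring of four reacting atoms, the first reaction's zero-point step, -2.3 kcal/mol, lies between the first and the last tenth of the 2,894 reactions from one molecule with no hydrogen among the atoms whose bonds form or break, whose changing bonds close a ring of four: median -1.9, first and last tenth -3.3 and -0.8 kcal/mol. Turning to the triazane and its ring of five reacting atoms, -5.2 kcal/mol is the second reaction's zero-point step; the 159 reactions from one molecule with a hydrogen among the atoms whose bonds form or break, whose changing bonds close a ring of five, have a median of -4.5, with the first tenth at -6.8 and the last at -3.0 kcal/mol: it lies between the two tenths. Between the splitting of the amide and the release of dihydrogen, in electronic energy the second reaction's barrier is the higher by 1.5 kcal/mol; in free energy (low modes after Grimme, 1 M) the first reaction's is, by 1.6 kcal/mol: the order has turned round.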